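Seeing a diene with a dimethylamino group at one end and an alkene with a nitro group, the forecaster thought at once of a strongly polarised pairing. Here is the reaction as drawn: `CN(C)/[CH:1]=[CH:5]/[CH:3]=[CH2:4].O=[N+]([O-])[CH:9]=[CH2:7]>>CN(C)[C@@H:1]1[CH:5]=[CH:3][CH2:4][C@H:9]([N+](=O)[O-])[CH2:7]1`. To fix the names, partner A is `[CH2:4]=[CH:3]/[CH:5]=[CH:1]/N(C)C`, which bears C1, C3, C4 and C5, and partner B is `[CH2:7]=[CH:9][N+](=O)[O-]`, which bears C7 and C9. The dimethylamino group sits on C1, the nitro group on C9, and C4 and C7 are the two methylene ends. Two new bonds are needed to close the ring of the product: C4-C9 forms and C1-C7 forms. In the drawn structures C3-C5 rises to a double bond. C4-C3 drops to a single bond, C5-C1 drops to a single bond, and C9-C7 drops to a single bond. The product is a cyclohexene that carries both groups, `CN(C)[C@@H]1C=CC[C@H]([N+](=O)[O-])C1`.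

The forecaster reasoned that the amino group would push electron density through the diene, but mistook C1 for its most nucleophilic end, which is in fact the far carbon, C4. It reasoned that the nitro group would pull density out of the alkene and leave C7 as the most electrophilic carbon. Since the two atoms it had picked, C1 and C7, are the ones that join, the forecaster expected the bond between them to be the one that counts at the saddle point. The contact between C1 and C7 should then be short there, while the contact between C4 and C9 should still be long. The forecaster argued that two groups which complement each other so well should make the climb an easy one for a cycloaddition. It expected the transition state to come early, with the ring still open.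

Now to the calculation, starting with the geometry. The reacting atoms form a ring of six atoms at the saddle point, in the endo arrangement, and the optimised structure has a single imaginary frequency of 470i cm-1. The contact at the methylene end of the diene comes out as a C4-C9 distance of 2.14 Å at the transition state. The forecast of 2.95 Å for C4-C9 was 0.81 Å too long. At the carbon that carries the amino group, the same structure shows a C1-C7 distance of 2.27 Å. For this second contact, the forecast of 2.05 Å for C1-C7 was 0.22 Å too short. Setting the two side by side, C4-C9 at the transition state, 2.14 Å, is shorter than C1-C7, 2.27 Å. In the vibration that carries the system over the top, C4-C9 makes up 58% of the stretching of the two forming bonds in the imaginary mode. At the far end, the finished ring has a C4-C9 distance of 1.52 Å at the product end of the path and a C1-C7 distance of 1.56 Å.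

Lengths are one measure of bonding; bond orders and charges are another. A word on definitions: the charges are IAO charges and the bond orders are of Wiberg's kind, in the IAO basis, at B3LYP-D3(BJ)/def2-SVP. For the two new bonds, the bond order of C1-C7 at the transition state, 0.34, is smaller than that of C4-C9, 0.40. The old double bonds can be asked the same question. The calculation finds a C4-C3 bond order of 1.43 at the transition state and a C5-C1 bond order of 1.34 in the diene, with a C3-C5 bond order of 1.44 for the bond between them. The alkene shows a C9-C7 bond order of 1.44. As for electrons passing from one molecule to the other, partner A has given up 0.21 e of charge at the transition state. The frontier orbitals point the same way, because the gap from the HOMO of partner A to the LUMO of partner B at B3LYP-D3(BJ)/def2-SVP, 2.3 eV, is smaller than the gap from the HOMO of partner B to the LUMO of partner A at B3LYP-D3(BJ)/def2-SVP, 8.0 eV.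

How far along is the whole event? Measured against the finished bonds, the two forming bonds have made 36% of their change in bond order on average at the transition state. On where the saddle point lies, the blind forecast that the transition state would be early holds: this is an early transition state. On the course of the path, the path has a single stage.

That leaves the energies. For these, the level is PBE0-D3(BJ)/def2-TZVP//B3LYP-D3(BJ)/def2-SVP in the gas phase and the energies are given in electronic energy, unless something else is named; a barrier is counted from the separated molecules. The ring closure as a whole has a reaction energy in electronic energy between the separate, relaxed molecules of the two sides at PBE0-D3(BJ)/def2-TZVP//B3LYP-D3(BJ)/def2-SVP in the gas phase that comes to -44.1 kcal/mol. The climb can be split into what it costs to bend each molecule and what they get back from each other: the 20.3 kcal/mol of electronic energy to distort partner A, the 12.3 kcal/mol of electronic energy to distort partner B and the electronic interaction energy of -23.4 kcal/mol between them add up to the barrier of 9.2 kcal/mol in electronic energy above the separated molecules at B3LYP-D3(BJ)/def2-SVP in the gas phase. Of the two costs, the electronic distortion energy of partner A at B3LYP-D3(BJ)/def2-SVP in the gas phase, 20.3 kcal/mol, is larger than that of partner B, 12.3 kcal/mol. With the refined energies on the same geometries, the climb comes out as a barrier in electronic energy above the separated molecules at PBE0-D3(BJ)/def2-TZVP//B3LYP-D3(BJ)/def2-SVP in the gas phase that comes to 10.6 kcal/mol. The blind forecast of 9.0 kcal/mol for the barrier in electronic energy above the separated molecules at PBE0-D3(BJ)/def2-TZVP//B3LYP-D3(BJ)/def2-SVP in the gas phase was 1.6 kcal/mol too low, which counts as a hit.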